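`COC[C@H:7]([C:1](C)=[O:4])[Si:3](C)(C)C`

The silicon atom Si3 carries three methyl groups and sits directly on C7, and C7 stands next to the carbonyl carbon C1. Besides Si3 and C1, C7 bears one hydrogen and a methoxymethyl group, and it is a stereocentre, drawn with one defined configuration. C1 bears a methyl group and is doubly bonded to O4. The starting material is therefore a methyl ketone with a trimethylsilyl group on the carbon next to its carbonyl. The reaction as drawn is `COC[C@H:7]([C:1](C)=[O:4])[Si:3](C)(C)C>>COC/[CH:7]=[C:1](\C)[O:4][Si:3](C)(C)C`. As drawn, from left to right, this step is a 1,3-shift of a silyl group from carbon to oxygen.

One molecule goes in and one comes out, with no other reagent drawn, and the two structures are isomers. All the bonds that change lie among the four atoms Si3, C7, C1 and O4. Si3-C7 breaks and Si3-O4 forms, and the three methyl groups stay on the silicon throughout. C7-C1 rises to a double bond, and C1-O4 drops to a single bond. The methoxymethyl group and the methyl group on C1 take no part in these changes: each stays on its carbon, with its own bonds as drawn in the reactant.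

The product is a silyl enol ether. C7 now bears its hydrogen and the methoxymethyl group and is no longer a stereocentre, while C1 bears its methyl group and O4, and O4 bears the trimethylsilyl group. The new double bond is drawn with one geometry, the methoxymethyl group on the same side as the methyl group on C1 and opposite O4.

Both barriers are electronic energies in the gas phase, counted from the reactant at its lowest located minimum, on geometries from B3LYP-D3(BJ)/def2-SVP. -1.0 kcal/mol: by so much this step's barrier moves from M06-2X/def2-TZVP, 31.4 kcal/mol, to ωB97M-V/def2-TZVP, 30.4 kcal/mol. Its class, 118 steps computed alike, has a median of -0.6 kcal/mol for that change, with eight of ten from -0.9 kcal/mol to -0.4 kcal/mol: this step lies under the lower end of that span. What to allow for on a next step of this class computed alike: 0.3 kcal/mol around the barrier at M06-2X/def2-TZVP with the class's median added, as in eight of ten or more of these steps. This step's own sum, 30.8 kcal/mol, misses its barrier at ωB97M-V/def2-TZVP by 0.4 kcal/mol: more than the allowance; without the median added the miss is 1.0 kcal/mol; this step is one of the 118 steps counted.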